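How high is the barrier for `[H]/[N:9]=[CH:8]/C.C/[CH:2]=[C:7](\C)N>>C[CH:8]1[NH:9][C:7](C)(N)[CH:2]1C`, and what does its transition state look like?

The first thought on seeing these structures would be that closing two double bonds onto each other in one even motion should be electronically disfavoured. Before we follow that thought, let us name the players. Partner A is `C/[CH:2]=[C:7](\C)N`, which bears C2 and C7, and partner B is `[H]/[N:9]=[CH:8]/C`, which bears C8 and N9. Two bonds form, C2-C8 and C7-N9, and the drawn product holds a four-membered ring of C2, C8, N9 and C7. The double bonds C7-C2 and C8-N9 each drop to a single bond. C7 carries a methyl group and an amino group, while C2 and C8 each carry one methyl group.

Now back to the forecaster's line of thought. The forecaster reasoned that the polarity of the two partners should force an uneven path. It reasoned that the amino group on C7 should make C2 the electron-rich end, and that N9 should make C8 the electron-poor end. The forecaster expected C2 to attack C8 as the opening event, and it expected N9 to swing onto C7 afterwards to close the ring. The forecaster expected a single transition state with C2-C8 well along and C7-N9 just beginning. It pictured a C2-C8 distance typical of a carbon-carbon bond in the making, and it pictured a clearly longer C7-N9 distance where the nitrogen lone pair would just be starting to engage C7. The forecaster judged that the barrier should reflect a balance between the disfavoured closure and this polar help. The forecaster concluded that one bond well along and one just begun would put the transition state as a whole midway along the path, and it judged that central.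

Now let us turn to the calculation, and take the geometry of the saddle point before any energy. The structure has a single imaginary frequency of 1225i cm-1, and along the path the bonds change in one stage. In that motion, C2-C8 makes up 60% of the stretching of the two forming bonds in the imaginary mode, and C7-N9 makes up 40% of the stretching of the two forming bonds in the imaginary mode. Take the carbon-carbon contact, where the optimised structure shows C2-C8 at 1.91 Å at the transition state. The forecast of 2.05 Å for C2-C8 came out 0.14 Å too long, which counts as a hit. At the nitrogen end, the structure shows C7-N9 at 2.33 Å. The forecast of 2.55 Å for C7-N9 came out 0.22 Å too long. To give these distances a scale, the finished ring has C2-C8 at 1.56 Å at the product end of the path and C7-N9 at 1.49 Å.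

With the geometry in hand, you can ask what it costs to reach it. Energies are given in electronic energy at ωB97M-V/def2-TZVP//B3LYP-D3(BJ)/def2-SVP in the gas phase, unless something else is named, and a barrier is counted from the separated molecules. Before the cost, look at the orbitals of the separate partners. Between the partners, the gap from the HOMO of partner B to the LUMO of partner A at B3LYP-D3(BJ)/def2-SVP, 8.2 eV, is larger than the gap from the HOMO of partner A to the LUMO of partner B at B3LYP-D3(BJ)/def2-SVP, 5.2 eV. Now take the cost apart, partner by partner. The 17.9 kcal/mol of electronic energy to distort partner A, the 20.6 kcal/mol of electronic energy to distort partner B and the electronic interaction energy of 8.7 kcal/mol between them add up to the barrier of 47.2 kcal/mol in electronic energy above the separated molecules at B3LYP-D3(BJ)/def2-SVP in the gas phase. Next, keep the structures and vary the method. Keeping the structures of the saddle point and of the minima on both sides as B3LYP-D3(BJ)/def2-SVP gave them, the barrier in electronic energy above the separated molecules in the gas phase is 47.2 kcal/mol at B3LYP-D3(BJ)/def2-SVP, 49.7 kcal/mol at M06-2X/def2-TZVP and 48.6 kcal/mol at ωB97M-V/def2-TZVP. The blind forecast of 29.0 kcal/mol for the barrier in electronic energy above the separated molecules at ωB97M-V/def2-TZVP//B3LYP-D3(BJ)/def2-SVP in the gas phase came out 19.6 kcal/mol too low.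

That leaves the question of where the saddle point stands along the path. Bond orders are Wiberg bond orders in the IAO basis and charges are IAO charges, at B3LYP-D3(BJ)/def2-SVP. Start with the charge. Partner A has given up 0.42 e of charge at the transition state, and partner B has taken up 0.42 e of charge at the transition state. Along the path we meet a charge of -0.44 e on N9 at the reactant end of the path and then a charge of -0.75 e on N9 at the transition state. Likewise we meet a charge of 0.13 e on C7 at the reactant end of the path and then a charge of 0.34 e on C7 at the transition state. Now the bonds. The forming bonds show a C2-C8 bond order of 0.53 and a C7-N9 bond order of 0.14. The two bonds drawn double in the partners show a C7-C2 bond order of 1.10 and a C8-N9 bond order of 1.28. Expressed as progress, C2-C8 has made 55% of its change in bond order, and C7-N9 has made 14% of its change in bond order. On average the two forming bonds stand at 34% of their change in bond order. The blind forecast that the transition state would be central does not hold: the transition state is early.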